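`OC[C:1](/[CH:8]=[CH:9]\[CH:6]=[CH2:3])=[CH2:2]>>OC[C:1]1=[CH:8][CH:9]=[CH:6][CH2:3][CH2:2]1`

`O=C(C(F)(F)F)[C:1](/[CH:8]=[CH:9]\[CH:6]=[CH2:3])=[CH2:2]>>O=C(C(F)(F)F)[C:1]1=[CH:8][CH:9]=[CH:6][CH2:3][CH2:2]1`

The two reactions shown share their class: either one, taken from left to right as drawn, is a 6 pi electrocyclic ring closure.

The hydroxymethyl member and the trifluoroacetyl member share the same six reacting carbons. On the left-hand side of each stands an open chain running C2, C1, C8, C9, C6, C3, with three double bonds: C1-C2, C9-C8 and C3-C6. On the right-hand side of each, those six carbons make a six-membered ring with two double bonds in it. Reading the drawings, the change is the same in both reactions. The right-hand side has one new single bond, C3-C2, which joins the two ends of the chain and closes the ring. C8-C1 rises to a double bond, and C6-C9 rises to a double bond. C1-C2, C9-C8 and C3-C6 each drop to a single bond. The two members differ in one group, the one on C1: a hydroxymethyl group in the hydroxymethyl member, a trifluoroacetyl group in the trifluoroacetyl member. On each side of the reaction this group sits directly on C1, an atom whose bonds change. C1 is also the neighbour of C2, one end of the new bond.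

Only the level changes; the reaction energies stay electronic and in the gas phase; both reaction energies are defined alike: the difference between the reactant and the product, each at its lowest located minimum, with the left-hand side subtracted; the four numbers rest on the structures optimised at B3LYP-D3(BJ)/def2-SVP; which member has the lower, that is the more negative, reaction energy is said only for differences above 1.0 kcal/mol.

At B3LYP-D3(BJ)/def2-SVP, -20.1 kcal/mol is computed as the reaction energy of the hydroxymethyl member, -26.5 kcal/mol as that of the trifluoroacetyl member; the trifluoroacetyl member's reaction energy is the lower of the two, by 6.4 kcal/mol.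

The hydroxymethyl member has a reaction energy of -23.1 kcal/mol at ωB97M-V/def2-TZVP, the trifluoroacetyl member one of -27.0 kcal/mol: the trifluoroacetyl member is lower in reaction energy by 3.9 kcal/mol.

The difference, the trifluoroacetyl member's reaction energy less the hydroxymethyl member's, is itself a reaction energy: that of a formal exchange, the trifluoroacetyl member's reaction run forwards and the hydroxymethyl member's run backwards.

The hydroxymethyl member's reaction energy shifts by -3.0 kcal/mol between B3LYP-D3(BJ)/def2-SVP and ωB97M-V/def2-TZVP; the trifluoroacetyl member's shifts by -0.5 kcal/mol; the difference between the two changes by 2.5 kcal/mol, from -6.4 kcal/mol to -3.9 kcal/mol.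

In this class, where 146 pairs of 97 reactions are counted, one reaction energy shifts by 2.6 kcal/mol and a pair's difference by 0.6 kcal/mol (median sizes); in eight pairs out of ten the difference changes by 1.9 kcal/mol at most; a lower member is named at B3LYP-D3(BJ)/def2-SVP in 101 pairs; at ωB97M-V/def2-TZVP that member stays lower in 58, gives way in none, and the call is too close in 43; this pair is one of the pairs counted for the class.

In the case of one more pair from this class, estimate the difference at ωB97M-V/def2-TZVP by the one at B3LYP-D3(BJ)/def2-SVP; eight times out of ten the two lie within 1.9 kcal/mol; in 58 of the 101 ranked pairs the lower member stays the same; for a single reaction energy the median shift is 2.6 kcal/mol: at least twice a difference's 0.6 kcal/mol; whether either level is right in itself, these counts do not say.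

For this pair the rule is off by 2.5 kcal/mol, a miss outside the 1.9 kcal/mol that covers eight pairs in ten; and the trifluoroacetyl member keeps the lower reaction energy from B3LYP-D3(BJ)/def2-SVP to ωB97M-V/def2-TZVP.

How often such an estimate holds was counted on some computed cases of the class; for further cases it may hold less often.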